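`C[Si](C)(C)C[C@@H:7]1[CH2:8][CH:2]=[N:6]1>>C[Si](C)(C)C/[CH:7]=[N:6]/[CH:2]=[CH2:8]`

`Fc1ccc([C@@H:7]2[CH2:8][CH:2]=[N:6]2)cc1>>Fc1ccc(/[CH:7]=[N:6]/[CH:2]=[CH2:8])cc1`

Read from left to right, both reactions drawn here are of one class: each is a four-electron ring opening of a 1-azetine.

Both the (trimethylsilyl)methyl member and the 4-fluorophenyl member start from a four-membered ring made of C7, C8, C2 and N6. In each ring, C2 and N6 share a double bond, C8 is a methylene carbon joining C2 to C7, and C7 is a saturated stereocentre bonded to N6, C8, one hydrogen and one substituent. The bond changes are the same in both members: C8-C7 breaks, the ring opens, and no new bond forms between separate atoms. In the same step, C2-N6 drops to a single bond, while N6-C7 and C8-C2 each rise to a double bond. The one group that is changed is the substituent on C7, an atom that loses a bond in this step. In the (trimethylsilyl)methyl member, this substituent is a methylene carbon carrying a silicon atom with three methyl groups. In the 4-fluorophenyl member, it is a benzene ring bonded directly to C7, with fluorine on the opposite ring carbon. Each product is an open chain running from the terminal methylene C8 through C2 and N6 to C7, which keeps its substituent and one hydrogen.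

Both kinds of energy rest on the geometries computed at B3LYP-D3(BJ)/def2-SVP, and the harmonic frequencies are computed there too; the numbers compared are barriers at B3LYP-D3(BJ)/def2-SVP in the gas phase; a barrier means, for both members, the height above the reactant at its lowest located minimum; gaps of 1.0 kcal/mol or less are left uncalled; for the free energies every molecule counts as an ideal gas at 1 atm and 298.15 K. For the (trimethylsilyl)methyl member the barrier in electronic energy is 28.1 kcal/mol, for the 4-fluorophenyl member it is 25.5 kcal/mol; the gap is 2.6 kcal/mol, and the lower barrier is the 4-fluorophenyl member's. The barriers in free energy are 26.2 kcal/mol for the (trimethylsilyl)methyl member and 24.5 kcal/mol for the 4-fluorophenyl member: the two lie 1.7 kcal/mol apart, and the 4-fluorophenyl member has the lower barrier. Going from electronic energy to free energy, the barrier of the (trimethylsilyl)methyl member moves by -1.9 kcal/mol, that of the 4-fluorophenyl member by -1.0 kcal/mol: the gap (the 4-fluorophenyl member's barrier less the (trimethylsilyl)methyl member's) goes from -2.6 kcal/mol to -1.7 kcal/mol and so moves by 0.9 kcal/mol. Taking the counted pairs of the class together, 399 pairs of 336 reactions, the median size of a barrier's move is 1.6 kcal/mol, that of a gap's move 0.3 kcal/mol; 0.7 kcal/mol or less holds for eight of ten gaps; 266 of the pairs have a gap that is called in electronic energy: in free energy the order is kept in 251 of these, turned round in none and too close to call in 15; the count holds this pair too. Where a further pair of the class comes in, the gap in electronic energy stands for the gap in free energy, give or take 0.7 kcal/mol in eight cases of ten; against a gap's 0.3 kcal/mol, a barrier's own median move is 1.6 kcal/mol: twice as much or more; these numbers are on the change of the kind of energy alone, not on how true the harmonic treatment is. With 0.9 kcal/mol, the move of this pair's gap lies beyond the 0.7 kcal/mol that eight of ten keep; the 4-fluorophenyl member has the lower barrier in electronic energy and in free energy alike: the order holds.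

How often such an estimate holds was counted on some computed cases of the class; for further cases it may hold less often.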